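`CC[C@H:1]([CH:8]=[CH2:4])[N+:3](C)(C)[O-:9]>>CC/[CH:1]=[CH:8]/[CH2:4][O:9][N:3](C)C`

`C[N+:3](C)([C@H:1](c1cc(F)cc(F)c1)[CH:8]=[CH2:4])[O-:9]>>C[N:3](C)[O:9][CH2:4]/[CH:8]=[CH:1]/c1cc(F)cc(F)c1`

Each of the two reactions drawn here, read from left to right, is a [2,3]-Meisenheimer rearrangement of an allylic amine oxide.

The single change between the two structures is the group on C1: an ethyl group in the ethyl member, a 3,5-difluorophenyl group in the 3,5-difluorophenyl member. The varied group therefore stands directly on a reacting atom. The aromatic ring is joined to C1 through one ring carbon, and its two fluorine atoms occupy the meta positions of that ring. Each reactant is an amine oxide: N3 carries a formal positive charge and is bonded to two methyl groups, to C1 and to O9, which carries a formal negative charge. C1, a stereocentre as drawn, also bears one hydrogen and a vinyl group, in which C8 is doubly bonded to the terminal methylene carbon C4. In both reactions, a new bond C4-O9 forms, joining the oxide oxygen to the vinyl terminus, and C1-N3 breaks. In the same step, C8-C1 rises to a double bond and C4-C8 drops to a single bond. The nitrogen-oxygen bond is present on both sides of each reaction. Each product is a neutral ether of dimethylhydroxylamine, with O9 bonded to N3 and to the methylene carbon C4. Its alkene, between C1 and C8, is drawn trans and carries the ethyl group in one product and the 3,5-difluorophenyl group in the other.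

The two barriers have the same kind of zero: the reactant at its lowest located minimum; the kind of energy and the medium stay the same throughout: electronic energy, in the gas phase; gaps of 1.0 kcal/mol or less are left uncalled; the geometries come from B3LYP-D3(BJ)/def2-SVP for both levels. At B3LYP/def2-SVP, the ethyl member has a barrier of 10.3 kcal/mol and the 3,5-difluorophenyl member one of 6.1 kcal/mol; the 3,5-difluorophenyl member's is the lower by 4.2 kcal/mol. The ethyl member's barrier stands at 10.6 kcal/mol and the 3,5-difluorophenyl member's at 6.1 kcal/mol at B3LYP-D3(BJ)/def2-SVP; the gap is 4.5 kcal/mol, and the lower barrier is the 3,5-difluorophenyl member's. Set against B3LYP/def2-SVP, B3LYP-D3(BJ)/def2-SVP moves the ethyl member's barrier by +0.3 kcal/mol and the 3,5-difluorophenyl member's by 0.0 kcal/mol; the gap, the 3,5-difluorophenyl member's barrier less the ethyl member's, goes from -4.2 kcal/mol to -4.5 kcal/mol: a move of 0.3 kcal/mol. Among 196 counted pairs that 103 reactions of the class form, a gap moves by 0.4 kcal/mol in the median where a barrier moves by 0.6 kcal/mol (sizes alone), and by 0.7 kcal/mol or less in eight pairs of ten; of the 123 pairs whose gap is called at B3LYP/def2-SVP, the order at B3LYP-D3(BJ)/def2-SVP is the same in 101, the reverse in none and too close to call in 22; the class's count takes in this pair too. If a further pair of this class is in question, carry the gap over from B3LYP/def2-SVP to B3LYP-D3(BJ)/def2-SVP unchanged and allow 0.7 kcal/mol, which covers eight cases of ten; the barriers themselves move somewhat further: 0.6 kcal/mol in the median against 0.4 kcal/mol, less than twice as far; these numbers are on the change of level alone, not on how true either level is. Here the gap moves by 0.3 kcal/mol, which is within the allowance of 0.7 kcal/mol; the pair's order holds: the 3,5-difluorophenyl member has the lower barrier at B3LYP/def2-SVP and at B3LYP-D3(BJ)/def2-SVP.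

How often such an estimate holds was counted on some computed cases of the class; for further cases it may hold less often.

With the geometries unchanged, a better level, ωB97M-V/def2-TZVP, gives barriers of 14.4 kcal/mol for the 3,5-difluorophenyl member and 21.1 kcal/mol for the ethyl member.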